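A: Take the two ring compounds as drawn, `CO[C:3]1=[CH:8][C:6](=O)[C@@H:2]1OC(C)=O` and `CO[C:3]1=[CH:8][C:6](=O)[C@@H:2]1CC#N`. C2 is the saturated ring carbon, and it carries the acetoxy group in one and the cyanomethyl group in the other. C3 carries a methoxy group in both, C6 is the carbonyl carbon, and C8 links C3 to C6.

B: Which bonds have to change?

A: C6-C2 breaks and the ring opens. C3-C2 rises to a double bond and C8-C3 drops to a single bond. C6-C8 rises to a double bond, and C6 ends up doubly bonded to both C8 and its oxygen. The labelled step of the acetoxy member is `CO[C:3]1=[CH:8][C:6](=O)[C@@H:2]1OC(C)=O>>CO/[C:3]([CH:8]=[C:6]=O)=[CH:2]/OC(C)=O`, and the cyanomethyl member opens the same way to `CO/C(C=C=O)=C/CC#N`.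

B: So the one change in structure sits directly on C2, an atom that loses a bond. What did the forecaster make of that?

A: The forecaster reasoned that the stretched C6-C2 bond would offer a low-lying antibonding orbital to the group on C2. It expected the lone pairs on the acetoxy oxygen to feed that orbital as the group swung outward, but it mistook the direction: in the drawn step the group swings inward and ends cis to C8. The forecaster argued that the ester carbonyl would share those lone pairs and that the cyanomethyl group would have none to offer. The forecaster concluded that the acetoxy member would have the lower barrier by a margin that the shared lone pairs would keep down.

B: On the energies: energies are given in electronic energy at ωB97M-V/def2-TZVP//B3LYP-D3(BJ)/def2-SVP in the gas phase, unless something else is named, and a barrier is counted from the reactant at its lowest located minimum. The blind forecast that the acetoxy member would have the lower barrier does not hold: the barrier in electronic energy above the reactant at its lowest located minimum at ωB97M-V/def2-TZVP//B3LYP-D3(BJ)/def2-SVP in the gas phase for the acetoxy member, 34.6 kcal/mol, is higher than that for the cyanomethyl member, 30.3 kcal/mol. On the size of the gap, the blind forecast of 3.0 kcal/mol for the gap by which the acetoxy member would lie below the other, both barriers taken in electronic energy above the reactant at its lowest located minimum at ωB97M-V/def2-TZVP//B3LYP-D3(BJ)/def2-SVP in the gas phase, came out 7.3 kcal/mol too large.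

A: The calculation finds that the barrier in electronic energy above the reactant at its lowest located minimum at ωB97M-V/def2-TZVP//B3LYP-D3(BJ)/def2-SVP in the gas phase of the acetoxy member lies 4.3 kcal/mol above that of the cyanomethyl member.

B: Now each transition state. How far has C6-C2 come in the two members, and what does C6 carry?

A: Charges are IAO charges and bond orders are Wiberg bond orders in the IAO basis, at B3LYP-D3(BJ)/def2-SVP. The two members are about the same in the share of its change in bond order that C6-C2 has made and the charge on C6, all at the transition state.

B: And C2, the atom that bears the varied group?

A: In the computed saddle points, the charge on C2 at the transition state of the cyanomethyl member, -0.27 e, is more negative than that at the transition state of the acetoxy member, -0.12 e.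

B: Where along the path do those saddle points sit?

A: The transition state is late in both members.

B: And where does the step end, once the open chains have formed?

A: As computed, the reaction energy in electronic energy between the separate, relaxed molecules of the two sides at ωB97M-V/def2-TZVP//B3LYP-D3(BJ)/def2-SVP in the gas phase for the acetoxy member, 3.2 kcal/mol, is lower than that for the cyanomethyl member, 4.4 kcal/mol.

B: What about the barriers at the geometry's own level?

A: There the calculation has it that the barrier in electronic energy above the reactant at its lowest located minimum at B3LYP-D3(BJ)/def2-SVP in the gas phase for the cyanomethyl member, 27.2 kcal/mol, is lower than that for the acetoxy member, 31.1 kcal/mol.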